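`Clc1ccc(/[CH:5]=[S+:8]/[O-:2])cc1.C[C:4]#[CH:9]>>C[C:4]1=[CH:9][C@H:5](c2ccc(Cl)cc2)[S:8][O:2]1`

`Clc1ccc(/[CH:5]=[S+:8]/[O-:2])cc1.OC[C:4]#[CH:9]>>OC[C:4]1=[CH:9][C@H:5](c2ccc(Cl)cc2)[S:8][O:2]1`

The two reactions shown share their class: either one, taken from left to right as drawn, is a 1,3-dipolar cycloaddition of a sulfine (a thiocarbonyl oxide) to an alkyne.

A single group separates the two reactions: the methyl member has a methyl group on C4, and the hydroxymethyl member has a hydroxymethyl group on that atom. On the left-hand side of each stand two molecules. One is the same sulfine in both members, in which C5 bears a hydrogen and a para-chlorophenyl group and is doubly bonded to S8, with a formal positive charge on S8 and a formal negative charge on O2. The other is a terminal alkyne, with C9 carrying hydrogen and C4 carrying the varied group. On the right-hand side of each stands one molecule, with a five-membered ring of C4, C9, C5, S8 and O2 and no formal charge on S8 or O2. In both members the right-hand side has two bonds that the left-hand side lacks: C5-C9 and O2-C4. No bond is gone outright. C5-S8 drops to a single bond, and the C9-C4 triple bond becomes a double bond. The varied group stands directly on C4 on each side, an atom whose bonds change: an alkyne carbon on the left, and on the right a ring carbon bonded to O2 and doubly bonded to C9. In the hydroxymethyl member, one carbon separates the hydroxyl oxygen from C4.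

Only the medium changes; the reaction energies stay electronic and at B3LYP-D3(BJ)/def2-SVP; reactants and products keep their gas-phase structures, and the solvent model is applied to these in a single-point calculation; reaction energies are ranked with their signs, the more negative being the lower, and not ranked at 1.0 kcal/mol or less apart; one definition serves both members: right-hand side less left-hand side, taken between the separate, relaxed molecules of the two sides.

The methyl member has a reaction energy of -62.5 kcal/mol in the gas phase, the hydroxymethyl member one of -64.8 kcal/mol: the hydroxymethyl member is lower in reaction energy by 2.3 kcal/mol.

In a conductor-like polarizable continuum model of acetonitrile the reaction energy of the methyl member is -57.8 kcal/mol and that of the hydroxymethyl member -60.2 kcal/mol; the difference comes to 2.4 kcal/mol, and the lower value belongs to the hydroxymethyl member.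

Subtracting the methyl member's reaction energy from the hydroxymethyl member's gives the energy of a formal exchange: the hydroxymethyl member's reaction forwards, the methyl member's backwards.

From the gas phase to the conductor-like model of acetonitrile, +4.7 kcal/mol is the shift of the methyl member's reaction energy and +4.6 kcal/mol that of the hydroxymethyl member's: the difference goes from -2.3 kcal/mol to -2.4 kcal/mol, a change of 0.1 kcal/mol.

Within the class (566 counted pairs from 461 reactions), the median sizes are 4.7 kcal/mol for the shift of a reaction energy and 0.5 kcal/mol for the change of a difference; in eight pairs out of ten the change stays at 1.0 kcal/mol or less; 435 pairs can be ranked in the gas phase, and in the conductor-like model of acetonitrile the ranking is unchanged in 411, reversed in 1 and lost, as too close, in 23; this pair is part of that count.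

Looking ahead to the next pair of this class, the difference in the gas phase is kept as the estimate in the conductor-like model of acetonitrile, with 1.0 kcal/mol either way covering eight cases out of ten; the lower member stays the lower in 411 of 435 pairs that can be ranked; the 0.5 kcal/mol of a difference compares with 4.7 kcal/mol for a reaction energy on its own: at least double; the accuracy of the continuum model is not what these counts test.

This pair: a change of 0.1 kcal/mol in the difference, within the 1.0 kcal/mol that covers eight pairs in ten; in the gas phase as in the conductor-like model of acetonitrile, the lower reaction energy belongs to the hydroxymethyl member.

How often such an estimate holds was counted on some computed cases of the class; for further cases it may hold less often.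

Oxidised sulfur needs a larger basis than def2-SVP. On the same geometries the more reliable ωB97M-V/def2-TZVP gives gas-phase reaction energies of -53.5 kcal/mol for the methyl member and -54.8 kcal/mol for the hydroxymethyl member.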